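Look at the two structures before anything else. The hydrogen member starts from `Oc1n[cH:7][cH:9][nH:6]1`, the methyl member from `C[c:7]1[cH:9][nH:6]c(O)n1`. Both are five-membered rings with a hydroxyl group on the carbon between the two nitrogens. C9 carries H9 and is bonded to N6, which bears its own hydrogen. C7 is the ring neighbour of C9 and is bonded to the other nitrogen. What happens? H9 moves across: C9-H9 breaks and C7-H9 forms, and the three reacting atoms make up a ring of three at the transition state. As drawn, the product `OC1=N[CH2:7][C-:9]=[NH+:6]1` has a negative formal charge on C9 and a positive one on N6.

Where does the one change sit? On C7, the atom that receives H9. You could hardly put it closer to the event.

What would you expect from that? The forecaster reasoned that a methyl group on a planar ring carbon should lend the reactant some stabilisation. It expected that stabilisation to be lost once C7 becomes tetrahedral. It also thought that the methyl group might help C7 take up H9, but it judged that this help should count for less than what is lost. The methyl member should then have the slightly higher barrier.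

Now you need energies, and a convention for them: barriers are counted from the minimum at the reactant end of the path; unless something else is named they are given in electronic energy, in the gas phase, at ωB97M-V/def2-TZVP//B3LYP-D3(BJ)/def2-SVP. At this level of theory, the barrier of the methyl member and that of the hydrogen member lie 0.3 kcal/mol apart, which counts as about the same. On the ordering, the forecast that the hydrogen member would have the lower barrier does not hold: the barrier for the hydrogen member, 57.8 kcal/mol, and that for the methyl member, 57.5 kcal/mol, are about the same. On the size, the forecast of 2.0 kcal/mol for the gap by which the hydrogen member would lie below the other came out 2.3 kcal/mol too large.

Next, the transition states. One note on terms: by bond order is meant the Wiberg bond order in the IAO basis, by charge the IAO charge, at B3LYP-D3(BJ)/def2-SVP. C7-H9 is the bond to ask about at the start, and C9-H9 comes next. For the hydrogen member the calculation gives that C7-H9 has made 55% of its change in bond order at the transition state of the hydrogen member, and C9-H9 has made 60% of its change in bond order. For the methyl member, C7-H9 has made 57% of its change in bond order at the transition state of the methyl member, and C9-H9 has made 61% of its change in bond order. Side by side, the two members are about the same in the share of its change in bond order that C7-H9 has made, the share of its change in bond order that C9-H9 has made, the charge on H9 and the charge on C9, all at the transition state. As to position on the path, the transition state is central in both members.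

What does differ? Look at the substituted carbon itself: at this level, the charge on C7 at the transition state of the hydrogen member, -0.08 e, is more negative than that at the transition state of the methyl member, 0.07 e.

And where does the step end? The calculation gives that the reaction energy in electronic energy between the minima at the two ends of the path at ωB97M-V/def2-TZVP//B3LYP-D3(BJ)/def2-SVP in the gas phase for the hydrogen member, 43.3 kcal/mol, is lower than that for the methyl member, 45.4 kcal/mol.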